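`CS[C:8]1=[CH:9][C@@H:11]2[C:6](=O)[O:7][C@H:3]1[CH:10]=[C:1]2c1ccccc1`

First, what is drawn. C11 carries the carbonyl carbon C6 and stands next to C1. C1 bears the phenyl group. C3 carries the ring oxygen O7 and stands next to C8. C8 bears the methylthio group. C9 and C10 each carry a single hydrogen. So each of the two carbons that give up a bridge stands one atom from a substituent.

I write the step down: `CS[C:8]1=[CH:9][C@@H:11]2[C:6](=O)[O:7][C@H:3]1[CH:10]=[C:1]2c1ccccc1>>O=[C:6]=[O:7].CS[c:8]1[cH:3][cH:10][c:1](-c2ccccc2)[cH:11][cH:9]1`.

The step drawn here, read from left to right, is a retro-Diels-Alder loss of carbon dioxide from the bicyclic adduct of a 2-pyrone and an alkyne.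

Now I commit to the bookkeeping. C11-C6 breaks. C3-O7 breaks. That is two bonds gone. C6 leaves with its two oxygens as carbon dioxide. The six carbons C1, C10, C3, C8, C9 and C11 remain as one ring, now a benzene ring. The phenyl group and the methylthio group end up opposite each other on it.

How high should the climb be? The forecaster reasoned that the methylthio group on C8 should lower the barrier a little. The forecaster thought the phenyl group on C1 should lower it too. It reasoned that the bicyclic skeleton and the forming aromatic ring should both push the barrier down.

And how far down should the step go? The forecaster expected the new aromatic ring and the strong carbon-oxygen double bonds of carbon dioxide to rule the balance. It judged that these would outweigh the two single bonds lost.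

Now for the height of the climb. What follows is electronic energy at ωB97M-V/def2-TZVP on geometries from B3LYP-D3(BJ)/def2-SVP in the gas phase wherever nothing else is named, with each barrier counted from the reactant at its lowest located minimum. The calculation finds a barrier of 19.4 kcal/mol in electronic energy above the reactant at its lowest located minimum at ωB97M-V/def2-TZVP//B3LYP-D3(BJ)/def2-SVP in the gas phase. The blind forecast of 26.0 kcal/mol for the barrier in electronic energy above the reactant at its lowest located minimum at ωB97M-V/def2-TZVP//B3LYP-D3(BJ)/def2-SVP in the gas phase came out 6.6 kcal/mol too high.

I hold the geometries still and change the method. With the saddle point and the minima on both sides kept as optimised at B3LYP-D3(BJ)/def2-SVP, the barrier in electronic energy above the reactant at its lowest located minimum in the gas phase comes to 14.6 kcal/mol at B3LYP-D3(BJ)/def2-SVP, 14.3 kcal/mol at B3LYP/6-31G(d), 18.4 kcal/mol at PBE0-D3(BJ)/def2-SVP, 17.3 kcal/mol at PBE0-D3(BJ)/def2-TZVP and 19.4 kcal/mol at ωB97M-V/def2-TZVP.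

I take each shift in turn. Set against B3LYP-D3(BJ)/def2-SVP, B3LYP/6-31G(d)//B3LYP-D3(BJ)/def2-SVP moves the barrier, counted from the reactant at its lowest located minimum, by 0.3 kcal/mol, which counts as about the same, both in electronic energy in the gas phase. Next, set against B3LYP-D3(BJ)/def2-SVP, PBE0-D3(BJ)/def2-SVP//B3LYP-D3(BJ)/def2-SVP raises the barrier, counted from the reactant at its lowest located minimum, by 3.8 kcal/mol, both in electronic energy in the gas phase. Then, set against B3LYP-D3(BJ)/def2-SVP, PBE0-D3(BJ)/def2-TZVP//B3LYP-D3(BJ)/def2-SVP raises the barrier, counted from the reactant at its lowest located minimum, by 2.7 kcal/mol, both in electronic energy in the gas phase.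

Continuum solvent comes last, with four models to go through. Going from the gas phase to a conductor-like polarizable continuum model of acetonitrile at B3LYP-D3(BJ)/def2-SVP, in electronic energy, lowers the barrier, counted from the reactant at its lowest located minimum, by 1.3 kcal/mol. Next, going from the gas phase to the SMD (solvation model based on density) continuum model of acetonitrile at B3LYP-D3(BJ)/def2-SVP, in electronic energy, moves the barrier, counted from the reactant at its lowest located minimum, by 0.9 kcal/mol, which counts as about the same. I turn to the second solvent. Going from the gas phase to a conductor-like polarizable continuum model of toluene at B3LYP-D3(BJ)/def2-SVP, in electronic energy, moves the barrier, counted from the reactant at its lowest located minimum, by 0.6 kcal/mol, which counts as about the same. Then, going from the gas phase to the SMD (solvation model based on density) continuum model of toluene at B3LYP-D3(BJ)/def2-SVP, in electronic energy, moves the barrier, counted from the reactant at its lowest located minimum, by 0.4 kcal/mol, which counts as about the same.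

Where does the step lead? The path closes with a -46.4 kcal/mol reaction energy in electronic energy between the minima at the two ends of the path at ωB97M-V/def2-TZVP//B3LYP-D3(BJ)/def2-SVP in the gas phase. The geometry search itself has a -52.0 kcal/mol reaction energy in electronic energy between the minima at the two ends of the path at B3LYP-D3(BJ)/def2-SVP in the gas phase. The two products apart give a -41.7 kcal/mol reaction energy in electronic energy between the separate, relaxed molecules of the two sides at ωB97M-V/def2-TZVP//B3LYP-D3(BJ)/def2-SVP in the gas phase. The blind forecast of -55.0 kcal/mol for the reaction energy in electronic energy between the separate, relaxed molecules of the two sides at ωB97M-V/def2-TZVP//B3LYP-D3(BJ)/def2-SVP in the gas phase came out 13.3 kcal/mol too low.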